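Bonds to make and break in `C[C:8]1(C)[S:5][CH:6]=[CH:2][CH:4]=[C:1]1Oc1ccccc1>>C[C:8](C)=[C:1](Oc1ccccc1)/[CH:4]=[CH:2]\[CH:6]=[S:5]`: S5-C8 breaks, and every other change is one of bond order between atoms already bonded. The step drawn here, read from left to right, is a six-electron ring opening of a 2H-thiopyran, in which the bond from sulfur to the saturated ring carbon breaks, to an open-chain thiocarbonyl compound with a cis middle double bond.

Reactant first. The ring has six members, running S5, C6, C2, C4, C1, C8 and back to S5. C8 is the saturated carbon: it bears S5, C1 and two methyl groups, and carries no hydrogen. S5 has C8 and C6 as its two neighbours, with no hydrogen on it and no formal charge. C6, C2 and C4 carry one hydrogen each. C1 carries no hydrogen; its substituent is a phenoxy group, attached through oxygen. The drawn ring double bonds are C2-C6 and C1-C4, linked by the single bond C4-C2. The electron pair of S5-C8 and the pairs of those two double bonds are the six electrons of the step.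

Now the changes along the chain. S5-C6 rises to a double bond. C8-C1 rises to a double bond, and C4-C2 rises to a double bond. C1-C4 drops to a single bond, and C2-C6 drops to a single bond. The product is an open chain with S5 at one end, bonded to C6 alone, and C8 at the other end, now bearing its two methyl groups and a double bond to C1.

Both barriers count from the reactant at its lowest located minimum, at B3LYP-D3(BJ)/def2-SVP, with geometries and harmonic frequencies of that level, as an ideal gas at 298.15 K and 1 atm; in this class one molecule passes through the saddle point. To reach a free energy of activation the electronic barrier is corrected for zero-point energy, for thermal enthalpy and, through minus the temperature times its change, for entropy. This step's barrier goes from 22.8 kcal/mol in electronic energy to 21.9 kcal/mol in free energy: by -0.9 kcal/mol. In the 53 steps counted for this class the median correction is -1.6 kcal/mol, four in five from -2.2 kcal/mol to -1.4 kcal/mol; this step's correction lies over that range. A margin of 0.6 kcal/mol around the electronic barrier less 1.6 kcal/mol took in at least four in five of these steps: keep it for a further step. Tried on this step: 22.8 kcal/mol with 1.6 kcal/mol taken off comes to 21.2 kcal/mol; the calculation gives 21.9 kcal/mol: 0.7 kcal/mol off, outside the margin. On the same geometries the more reliable ωB97M-V/def2-TZVP gives this step an electronic barrier of 31.9 kcal/mol.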